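`COC[N+:1](=[CH2:5])[C-:9](C)[CH:7]=[C:10](C)[CH3:3]`

A methoxymethyl group sits on N1 and a methyl group on C9, the two neighbouring atoms that carry the formal charges of the reactant, plus on N1 and minus on C9. C5 is the methylene carbon at the nitrogen, double-bonded to N1. C3 is one of the two methyl carbons on C10, the far carbon of the vinyl group, and H3 is one of its three hydrogens. The reaction as drawn is `COC[N+:1](=[CH2:5])[C-:9](C)[CH:7]=[C:10](C)[CH3:3]>>COC[N:1]([CH3:5])/[C:9](C)=[CH:7]\[C:10](C)=[CH2:3]`. The step drawn here, read from left to right, is a [1,6] shift of hydrogen from a methyl group, cis to the dipole on the far carbon of the vinyl group, to the methylene end of a vinyl azomethine ylide, giving an N-methyl-1-aminodiene. The reactant is a single molecule with two formal charges of opposite sign, and the product is a single neutral molecule, an isomer of the reactant. One bond is new on the product side, C5-H3, and one is gone, C3-H3. The carbon and nitrogen skeleton keeps its connections, but its double bonds are redrawn: N1-C5 drops to a single bond, and C10-C7 drops to a single bond, while C3-C10 rises to a double bond and C7-C9 rises to a double bond. C5 thereby becomes a methyl carbon on N1, and C3 becomes a terminal methylene carbon. The two new double bonds form a diene joined through C10-C7, with N1 on its end carbon C9. Across the C7-C9 double bond, N1 and C10 are drawn cis. For both reaction energies the reactant side's energy is taken off the product side's: a difference between the reactant and the product, each at its lowest located minimum; the class is one in which one molecule becomes another; everything here is at B3LYP-D3(BJ)/def2-SVP in the gas phase, the geometries and harmonic frequencies too. The electronic reaction energy of this step, -22.9 kcal/mol, becomes -21.9 kcal/mol with zero-point energy: the correction amounts to +1.0 kcal/mol. Every vibration keeps some energy even at absolute zero, its zero-point energy, and the correction is the change of that energy; the number of molecules stays the same, so no free motion is traded for vibration: the correction comes from vibrations that have grown stiffer or softer. Across all classes, over 17,607 computed steps in which one molecule becomes another (none larger than 26 non-hydrogen atoms), the middle one of the corrections is 0.0 kcal/mol; four in five stay between -0.9 kcal/mol and +1.9 kcal/mol; where no class is known, the rule by the count of molecules adds nothing to the electronic reaction energy; keep a margin of 1.9 kcal/mol. In this one class 127 steps are counted: median correction +1.0 kcal/mol, four fifths of them between +0.6 kcal/mol and +1.6 kcal/mol; the step told here stands inside that range. On a further step of the class the estimate of the reaction energy with zero-point energy is its electronic reaction energy plus 1.0 kcal/mol, with a margin of 0.6 kcal/mol, that range's farthest reach from its median, which covers at least four in five of the counted steps; the margins told here describe the correction's spread, not the reaction energy's accuracy; this class's margin exceeds half of its median correction (0.6 kcal/mol against 1.0 kcal/mol): four in five counted steps are corrected the same way, by anything from +0.6 kcal/mol to +1.6 kcal/mol, so the class's rule gives the sign rather than the amount. On this step the rule by the count of molecules adds nothing: -22.9 kcal/mol against -21.9 kcal/mol computed, 1.0 kcal/mol apart, inside the count's margin of 1.9 kcal/mol. With the class's median, -22.9 kcal/mol plus 1.0 kcal/mol, the estimate for this step, -21.9 kcal/mol, meets the computed value to the tenth; here the class's rule comes nearer.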